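`CS[C@H]1S[C@@H]([C:6](c2ccc(Cl)cc2)=[O:5])[C@@H]2CCCC(=O)[C@H]12.[RuH2:4]<-1<-2(<-[P](C(C)C)(C(C)C)CC[NH:3]2CC[P]1(C(C)C)C(C)C)<-[C-]#[O+]`

The organic partner is a ketone, with O5 on the carbonyl carbon C6. C6 bears a chlorophenyl group and is bound to a carbon of a five-membered ring, and that carbon is bonded to the single sulfur atom of the ring. This ring also carries a methylthio group and is fused to a cyclohexanone, which holds a second ketone group. The step is drawn here: `CS[C@H]1S[C@@H]([C:6](c2ccc(Cl)cc2)=[O:5])[C@@H]2CCCC(=O)[C@H]12.[RuH2:4]<-1<-2(<-[P](C(C)C)(C(C)C)CC[NH:3]2CC[P]1(C(C)C)C(C)C)<-[C-]#[O+]>>CS[C@H]1S[C@@H]([C@H:6](c2ccc(Cl)cc2)[O-:5])[C@@H]2CCCC(=O)[C@H]12.[RuH+:4]<-1<-2(<-[P](C(C)C)(CC[NH:3]2CC[P]1(C(C)C)C(C)C)C(C)C)<-[C-]#[O+]`. Both energies and geometries were taken from OrbMol v2 (a neural network potential). The metal partner is a ruthenium complex, in which Ru4 bears H4 and a second hydride. The ligands of Ru4 at the start include carbon monoxide and an amine pincer with two diisopropylphosphino arms. In the drawing an arrow marks a bond for which the ligand gives both electrons. At the start the two molecules lie together as a single complex. The drawing shows a hydride transfer from ruthenium to a carbonyl carbon, which gives an ion pair. In the drawing C6-H4 forms, and Ru4-H4 breaks. It is not drawn, but at the end H4 is still held by Ru4 as well. H3 stays on N3, and at the end it holds O5 in an ion pair, and its own move was not followed. No bond lengths are given for the start and the end, as too few were checked.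

The forecaster was given the structures, the type of step, the method and a remark on the start, and no number. The forecaster judged H4 strongly hydridic, as it sat opposite the other strongly donating hydride, which weakened its bond to Ru4 even with the accepting carbonyl ligand present. It reasoned that the chlorinated aryl ring activated the ketone at C6 by stabilising developing negative charge on O5, although lost aryl conjugation and the crowded neighbouring ring worked against this. It expected N3-H3 to donate a hydrogen bond to O5 as charge built, and it judged that this outer-sphere arrangement eased the otherwise severe cost of separating charge in the gas phase. The forecaster therefore expected a modest barrier, from a start that probably already held a hydrogen-bonded encounter complex. It reasoned that close contact, the strong hydrogen bond and the new carbon-hydrogen bond offset the cost of the ion pair at the end, and that the open site opposite the remaining hydride might also attract O5, leaving the step slightly uphill. Finally, it judged that so reactive a hydride and so mild a climb placed the saddle point early to central, with C6-H4 still long and Ru4-H4 only modestly stretched.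

The calculation supplies the answer, and the energies come first. OrbMol v2 approximates ωB97M-V/def2-TZVPD; a small network taught at this level on like steps corrected the electronic energies. The electronic energies include no zero-point energy, and a hydrogen moves in this step. Gas-phase electronic energy is meant, counted from the starting minimum. The path crosses a barrier that comes to 8.6 kcal/mol. One conformer and arrangement of the partners was followed, and a lower one is not ruled out. The second minimum sits 1.7 kcal/mol above the first, which leaves 6.9 kcal/mol for the reverse step. For the barrier the forecast was 10.0 kcal/mol, 1.4 kcal/mol too high. For the end minus the start the guess was 3.0 kcal/mol, 1.3 kcal/mol too high. The geometry follows, first H4 between Ru4 and C6, then H3 between N3 and O5. C6-H4 reads 1.67 Å at the saddle point, and at the saddle point Ru4-H4 stands at 1.78 Å. The guess of 1.65 Å for C6-H4 in the transition state lay 0.02 Å too short. For Ru4-H4 at the saddle the forecast stood at 1.86 Å, 0.08 Å too long. The angle Ru4-H4-C6 measures 146° in the transition state. O5-C6 is 1.24 Å at the saddle. O5···H3 is 1.91 Å at the saddle point, and at the transition state the angle N3-H3-O5 comes to 151°. N3-H3 is 1.03 Å at the saddle point. Ru4-N3 reads 2.18 Å in the transition state. The earlier and later steps of the cycle were not computed.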